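Trifluoromethyl member: `O=c1o[cH:5][cH:7][cH:8][cH:3]1.CC(=O)/[CH:2]=[CH:6]/C(F)(F)F>>CC(=O)[C@H:2]1[C@@H:3]2C(=O)O[C@@H:5]([CH:7]=[CH:8]2)[C@@H:6]1C(F)(F)F`

Chloro member: `O=c1o[cH:5][cH:7][cH:8][cH:3]1.CC(=O)/[CH:2]=[CH:6]/Cl>>CC(=O)[C@@H:2]1[C@H:3]2C(=O)O[C@H:5]([CH:7]=[CH:8]2)[C@H:6]1Cl`

The two reactions drawn here belong to one class: read from left to right, each is a Diels-Alder reaction of a 2-pyrone with an alkene.

Same in both: the diene is the pyrone, a six-membered ring of five carbons and one oxygen. Going round from the ring oxygen: C5, C7, C8, C3, then the carbonyl carbon, which closes the ring back onto that oxygen. The alkene partner is C2 double-bonded to C6, with an acetyl group on C2.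

Two bonds form, C3-C2 and C5-C6, and no bond breaks as drawn. The ends of the diene, C3 and C5, are the atoms that pick up the alkene carbons. C2-C6 drops to a single bond, C3-C8 and C7-C5 drop to single bonds too, and C8-C7 rises to a double bond.

The one change is the group on C6: a trifluoromethyl group in the trifluoromethyl member, a chlorine atom in the chloro member. Either way it sits directly on a reacting atom, one that gains a bond, C5-C6, and its neighbour C2 holds the acetyl group.

Each product is a bicyclic lactone with bridgeheads C3 and C5. Three two-atom bridges link them: C2-C6, C8-C7, and the carbonyl carbon with the ring oxygen. The ester unit of the pyrone stays in place as that third bridge.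

The two barriers have the same kind of zero: the separated molecules; the geometries come from B3LYP-D3(BJ)/def2-SVP for both levels; two barriers that lie 1.0 kcal/mol or less apart count as too close to call; every barrier below is an electronic energy in the gas phase.

At B3LYP-D3(BJ)/def2-SVP, the trifluoromethyl member has a barrier of 10.8 kcal/mol and the chloro member one of 15.0 kcal/mol: the two lie 4.2 kcal/mol apart, and the trifluoromethyl member has the lower barrier.

At B3LYP-D3(BJ)/def2-TZVP the barrier is 16.3 kcal/mol for the trifluoromethyl member and 19.3 kcal/mol for the chloro member: the trifluoromethyl member has the lower barrier, by 3.0 kcal/mol.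

The barriers move by +5.5 kcal/mol for the trifluoromethyl member and by +4.3 kcal/mol for the chloro member between B3LYP-D3(BJ)/def2-SVP and B3LYP-D3(BJ)/def2-TZVP; the gap, the chloro member's barrier less the trifluoromethyl member's, goes from +4.2 kcal/mol to +3.0 kcal/mol: a move of 1.2 kcal/mol.

With 183 pairs of 132 reactions of this class counted, a barrier's move has a median size of 4.0 kcal/mol, a gap's move one of 0.4 kcal/mol, and eight of ten gaps move by no more than 0.9 kcal/mol; where the gap is called at B3LYP-D3(BJ)/def2-SVP, in 132 pairs, the order holds at B3LYP-D3(BJ)/def2-TZVP in 119, turns in 1 and is too close to call in 12; this pair is one of those counted.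

When a further pair of the class is taken up, carry the gap over from B3LYP-D3(BJ)/def2-SVP to B3LYP-D3(BJ)/def2-TZVP unchanged and allow 0.9 kcal/mol, which covers eight cases of ten; a single barrier is another matter: its median move, 4.0 kcal/mol, is at least twice the gap's, 0.4 kcal/mol; the 0.9 kcal/mol comes from the spread of the gaps' moves and says nothing of the error of either level.

With 1.2 kcal/mol, the move of this pair's gap lies beyond the allowance of 0.9 kcal/mol; the pair's order holds: the trifluoromethyl member has the lower barrier at B3LYP-D3(BJ)/def2-SVP and at B3LYP-D3(BJ)/def2-TZVP.

How often such an estimate holds was counted on some computed cases of the class; for further cases it may hold less often.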